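`[H]/N=[C:7]1\[CH2:4]/[C:1](=N/C)[CH:8]1C`

Two bonds have to break: C4-C7 and C1-C8. I read that off `[H]/N=[C:7]1\[CH2:4]/[C:1](=N/C)[CH:8]1C>>C[CH:8]=[C:7]=N.CN=[C:1]=[CH2:4]`. The reactant `[H]/N=[C:7]1\[CH2:4]/[C:1](=N/C)[CH:8]1C` is a four-membered carbon ring. C1 carries the methylimine nitrogen, C7 carries the imine nitrogen with its hydrogen, C4 is the methylene carbon, C8 carries a methyl group. I go round the ring: C1, C4, C7, C8, and back to C1.

Now I cut. C4-C7 breaks. C1-C8 breaks. What stays joined? C4 stays on C1, and C8 stays on C7. C4-C1 rises to a double bond. C8-C7 rises to a double bond. Each ring carbon that held an imine nitrogen now has two double bonds. The fragments are `C=C=NC` and `CC=C=N`. At the saddle point the reacting atoms form a ring of four atoms.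

I have the step. Now I need its price, and I fix the convention: what follows is electronic energy at B3LYP-D3(BJ)/def2-SVP in the gas phase wherever nothing else is named, with each barrier counted from the minimum at the reactant end of the path. The saddle point and the minima on both sides were optimised at B3LYP-D3(BJ)/def2-SVP; every other level is a single point on those structures. How high is the climb at the geometry's own level? The calculation finds a barrier of 62.5 kcal/mol in electronic energy above the minimum at the reactant end of the path at B3LYP-D3(BJ)/def2-SVP in the gas phase. Where does the product end lie? Here I get a reaction energy in electronic energy between the minima at the two ends of the path at B3LYP-D3(BJ)/def2-SVP in the gas phase that comes to 28.3 kcal/mol.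

What do the other levels give for this one saddle point? I take them one by one. I begin with the level that keeps the basis set and leaves out the dispersion term, which yields a barrier of 63.1 kcal/mol in electronic energy above the minimum at the reactant end of the path at B3LYP/def2-SVP//B3LYP-D3(BJ)/def2-SVP in the gas phase. As for the shift, set against B3LYP-D3(BJ)/def2-SVP, B3LYP/def2-SVP//B3LYP-D3(BJ)/def2-SVP moves the barrier, counted from the minimum at the reactant end of the path, by 0.6 kcal/mol, which counts as about the same, both in electronic energy in the gas phase. Its value for the two ends is a reaction energy in electronic energy between the minima at the two ends of the path at B3LYP/def2-SVP//B3LYP-D3(BJ)/def2-SVP in the gas phase that comes to 25.0 kcal/mol.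

Next level. The single points return a barrier of 67.2 kcal/mol in electronic energy above the minimum at the reactant end of the path at M06-2X/def2-TZVP//B3LYP-D3(BJ)/def2-SVP in the gas phase. Which way is the shift? Set against B3LYP-D3(BJ)/def2-SVP, M06-2X/def2-TZVP//B3LYP-D3(BJ)/def2-SVP raises the barrier, counted from the minimum at the reactant end of the path, by 4.7 kcal/mol, both in electronic energy in the gas phase. Beside it stands a reaction energy in electronic energy between the minima at the two ends of the path at M06-2X/def2-TZVP//B3LYP-D3(BJ)/def2-SVP in the gas phase that comes to 28.2 kcal/mol.

One level remains. For the ends of the path it has a reaction energy in electronic energy between the minima at the two ends of the path at ωB97M-V/def2-TZVP//B3LYP-D3(BJ)/def2-SVP in the gas phase that comes to 31.7 kcal/mol. For the climb it has a barrier of 70.8 kcal/mol in electronic energy above the minimum at the reactant end of the path at ωB97M-V/def2-TZVP//B3LYP-D3(BJ)/def2-SVP in the gas phase. On the shift, set against B3LYP-D3(BJ)/def2-SVP, ωB97M-V/def2-TZVP//B3LYP-D3(BJ)/def2-SVP raises the barrier, counted from the minimum at the reactant end of the path, by 8.3 kcal/mol, both in electronic energy in the gas phase.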